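Let us begin with what the forecaster could see: the two drawn structures, the list of bonds that change, and nothing computed. On the board we have the reactant `O=C1[O:9][CH2:5][C@@H:8]1[OH:4]` and the product `O=C1[O:9][C@@H:8]1[CH2:5][OH:4]`. In the reactant a four-membered lactone holds O9, C5 and C8, and the hydroxyl oxygen O4 stands on C8. In the product the lactone has three members, O9 is bonded to C8, and O4 stands on C5 as part of a hydroxymethyl group. Between the two pictures O4-C5 forms, C8-O9 forms, C5-O9 breaks and O4-C8 breaks. The two oxygens exchange places on the two carbons, and these four reacting atoms make up a ring of four at the saddle point.

Now the forecaster's reasoning. The forecaster reasoned that four sigma bonds change at once in a neutral, closed-shell molecule with nothing around it to stabilise separated charge. It thought that the tether of O9 through the carbonyl carbon would add a geometric penalty. The forecaster judged that a carboxylate-like leaving oxygen and a bridging hydroxyl lone pair should soften this somewhat. It reasoned that cationic character would be poor at either carbon, so a high barrier was expected. On geometry, the forecaster pictured O4 bridging C5 and C8, and it expected both of its contacts to be stretched beyond an ordinary single bond. O4 should be fairly close to C5 and more detached from C8, since the forecaster thought that the bond to C8 must loosen to admit O9. The forecaster assumed that the product would lie above the reactant in energy. With the breaking bond guessed the longer of the two, the forecaster concluded that the transition state should be late.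

The data set of Grambow, Pattanaik and Green reports no path followed down from this saddle point; it checked that the motion of the imaginary mode fits the bonds that change. The saddle point and the energies at B97-D3/def2-mSVP are the set's: electronic energies in the gas phase, each side as the set optimised it. Ours, at B3LYP-D3(BJ)/def2-SVP on the set's geometries, are the bond orders (Wiberg, IAO basis), the IAO charges and any energy named at that level.

We take O4 and its two carbons to begin with. The optimised saddle point has an O4-C5 distance of 1.84 Å at the transition state, against an O4-C5 distance of 1.42 Å in the product. The blind forecast of 1.65 Å for O4-C5 at the transition state came out 0.19 Å too short. On the other side of the bridge we find an O4-C8 distance of 1.58 Å, set beside an O4-C8 distance of 1.41 Å in the reactant. For this second contact of O4, the blind forecast of 1.95 Å for O4-C8 at the transition state came out 0.37 Å too long.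

O9 comes next. At the saddle point C5-O9 at the transition state, 2.67 Å, is longer than C8-O9, 2.21 Å. In bond orders, the bond order of O4-C8 at the transition state, 0.72, is larger than that of C5-O9, 0.13, and the bond order of O4-C5 at the transition state, 0.59, is larger than that of C8-O9, 0.12. The charges go with that picture: the calculation has O9 with a charge of -0.36 e in the reactant and O9 with a charge of -0.55 e at the transition state. For the hydroxyl oxygen we read O4 with a charge of -0.51 e in the reactant and O4 with a charge of -0.38 e at the transition state.

How far has each bond come? Among the breaking bonds, C5-O9 stands at 88% of its change in bond order, and O4-C8 stands at 30% of its change in bond order. Among the forming ones, O4-C5 stands at 59% of its change in bond order, and C8-O9 stands at 11% of its change in bond order. Over the set, on average the four forming and breaking bonds stand at 47% of their change in bond order, with a synchronicity of 0.62 at the transition state. As to where the saddle point stands between the two sides: the blind forecast that the transition state would be late does not hold: the saddle point is central.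

The energies remain. The product side comes with a 16.8 kcal/mol reaction energy. The way back has a 43.9 kcal/mol reverse barrier above the product. In the forward direction we have a barrier above the reactant that comes to 60.7 kcal/mol. The blind forecast of 75.0 kcal/mol for the barrier came out 14.3 kcal/mol too high. A second calculation, at the more reliable ωB97M-V/def2-TZVP//B3LYP-D3(BJ)/def2-SVP, gives this step a forward barrier of 71.7 kcal/mol.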